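Put four different groups on one carbon of a diene: which other quantity moves along with the barrier when that group changes?

Start with the reaction as drawn, here for the formyl member: `O=C[C:5]([CH:1]=[CH2:2])=[CH2:8].c1cc(C[CH:3]=[O:7])ccn1>>O=C[C:5]1=[CH:1][CH2:2][C@H:3](Cc2ccncc2)[O:7][CH2:8]1`. You have two molecules. One is the diene `[CH2:2]=[CH:1][C:5](=[CH2:8])C=O`, the other is the aldehyde `[O:7]=[CH:3]Cc1ccncc1`, and the aldehyde stays the same in all four members. Walk along the diene with me. C8 is a methylene end, doubly bonded to C5. C5 is singly bonded to C1. C1 is doubly bonded to C2, the other methylene end. In the aldehyde, C3 carries O7 by a double bond, and a methylene links C3 to the pyridine ring.

Which bonds have to change? Look at the product, `O=C[C:5]1=[CH:1][CH2:2][C@H:3](Cc2ccncc2)[O:7][CH2:8]1`. C2-C3 forms and C8-O7 forms: those are the two new bonds. Go round the product and you meet C5, C1, C2, C3, O7 and C8, a ring of six atoms. Around that ring the drawing rearranges the rest. C1-C5 rises to a double bond, C2-C1 drops to a single bond, C5-C8 drops to a single bond, and C3-O7 drops to a single bond. What has become of each atom? C2 and C8 are now ring methylenes, O7 is a ring oxygen between C3 and C8, and C3 keeps its hydrogen and its methylene link to the pyridine ring. The reacting atoms form a ring of six atoms at the transition state in every member, and the same two new bonds are drawn in each.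

So what differs? The group on C5, and nothing else. You have met the formyl member; the chloro member starts from `[CH2:2]=[CH:1][C:5](=[CH2:8])Cl`, the methyl member from `[CH2:2]=[CH:1][C:5](=[CH2:8])C` and the trifluoromethyl member from `[CH2:2]=[CH:1][C:5](=[CH2:8])C(F)(F)F`. Where does that group sit relative to the action? C5 takes part in neither new bond, yet it is bonded directly to C8, one end of the new carbon-oxygen bond, and it stands two bonds from C2. In the product the group stays outside the ring, on C5, at the ring's double bond.

How can you sort the four by eye? Ring size gives you nothing to sort by. The atom joined to C5 does: the formyl, methyl and trifluoromethyl groups are attached through carbon, the chloro group through chlorine. Among the three carbon groups, the formyl group brings a carbon-oxygen double bond of its own, the trifluoromethyl group has three fluorines on its carbon, and the methyl group has three hydrogens.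

We will ask about one quantity at a time, and the barrier comes first. Agree on the terms before any energy appears: here the level is ωB97M-V/def2-TZVP//B3LYP-D3(BJ)/def2-SVP in the gas phase, energies are told in electronic energy and a barrier is measured from the separated molecules, save where something else is named. How high are the four barriers? The calculation places them in rising order of the barrier in electronic energy above the separated molecules at ωB97M-V/def2-TZVP//B3LYP-D3(BJ)/def2-SVP in the gas phase: the formyl member, 19.3 kcal/mol; the trifluoromethyl member, 21.3 kcal/mol; the methyl member, 24.2 kcal/mol, and the chloro member, 24.8 kcal/mol, about the same. Across the series that gives a range of 5.5 kcal/mol between the lowest and the highest value of the barrier in electronic energy above the separated molecules at ωB97M-V/def2-TZVP//B3LYP-D3(BJ)/def2-SVP in the gas phase in the series.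

What do you set beside those values? Take the whole reaction next. Here the computed values stand in rising order of the reaction energy in electronic energy between the separate, relaxed molecules of the two sides at ωB97M-V/def2-TZVP//B3LYP-D3(BJ)/def2-SVP in the gas phase: the formyl member, -33.0 kcal/mol; the trifluoromethyl member, -31.4 kcal/mol; the chloro member, -29.9 kcal/mol, and the methyl member, -29.9 kcal/mol, about the same.

Does the reaction energy go along with the barrier here?

Among the four members, in every pair that differs in both, the lower barrier in electronic energy above the separated molecules at ωB97M-V/def2-TZVP//B3LYP-D3(BJ)/def2-SVP in the gas phase goes with the lower reaction energy between the separate, relaxed molecules of the two sides.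

Now step to the transition state and its geometry. How far apart are C2 and C3 there? In the optimised structures you find them in rising order of the length of C2-C3 at the transition state: the methyl member, 2.01 Å, and the chloro member, 2.02 Å, about the same; the formyl member, 2.07 Å, and the trifluoromethyl member, 2.07 Å, about the same.

Does that distance go along with the barrier?

Among the four members, in every pair that differs in both, the lower barrier in electronic energy above the separated molecules at ωB97M-V/def2-TZVP//B3LYP-D3(BJ)/def2-SVP in the gas phase goes with the longer C2-C3 distance at the transition state; in one further pair the barrier differs though that distance does not.

Now the other new bond. For the contact between C8 and O7, the optimised structures run in rising order of the length of C8-O7 at the transition state: the trifluoromethyl member, 1.96 Å, and the formyl member, 1.98 Å, about the same; the chloro member, 2.04 Å; the methyl member, 2.09 Å.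

And does this distance go along with the barrier?

Among the four members, in every pair that differs in both, the lower barrier in electronic energy above the separated molecules at ωB97M-V/def2-TZVP//B3LYP-D3(BJ)/def2-SVP in the gas phase goes with the shorter C8-O7 distance at the transition state; in one further pair the barrier differs though that distance does not.

Leave the distances now and turn to the bonding. You need one definition: by bond order is meant the Wiberg bond order in the IAO basis, at B3LYP-D3(BJ)/def2-SVP. How evenly do the two new bonds change at the transition state? Across the members you have in rising order of the synchronicity at the transition state: the methyl member, 0.81, and the chloro member, 0.86, about the same; the formyl member, 0.93, and the trifluoromethyl member, 0.95, about the same. And how far have those bonds come by then? Take two members: on average the two forming bonds stand at 41% of their change in bond order at the transition state of the methyl member, and on average the two forming bonds stand at 42% of their change in bond order at the transition state of the chloro member. The other two stand here: on average the two forming bonds stand at 43% of their change in bond order at the transition state of the trifluoromethyl member, and on average the two forming bonds stand at 43% of their change in bond order at the transition state of the formyl member. Where does that put the saddle point on the path? The transition state is central in all four members. Which of the two new bonds has come further in the methyl member? At the transition state of the methyl member, C2-C3 is further along than C8-O7.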